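`CC(=O)[C:1](=[CH2:3])[CH2:6][S:9][C:5]#[N:4]>>CC(=O)[C:1]([CH2:3][N:4]=[C:5]=[S:9])=[CH2:6]`

`COC(=O)C[C:1](=[CH2:3])[CH2:6][S:9][C:5]#[N:4]>>COC(=O)C[C:1]([CH2:3][N:4]=[C:5]=[S:9])=[CH2:6]`

Taken from left to right as drawn, the one reaction is a [3,3]-sigmatropic rearrangement of an allylic cyanate or thiocyanate to an isocyanate or isothiocyanate and so is the other.

The single change between the two structures stands on C1: the acetyl member carries an acetyl group there, the (methoxycarbonyl)methyl member a (methoxycarbonyl)methyl group. On the left-hand side of each reaction stands an allylic thiocyanate: C1 is doubly bonded to the methylene carbon C3 and singly bonded to the methylene carbon C6, C6 bears S9, and S9 is joined to C5 of a cyano group whose nitrogen is N4. On the right-hand side stands an allylic isothiocyanate, with the chain N4, C5, S9 attached to C3 through nitrogen. For both reactions the bond N4-C3 is new on the right-hand side and S9-C6 is gone. C1-C3 drops to a single bond, C6-C1 rises to a double bond, C5-S9 rises to a double bond, and N4-C5, a triple bond on the left-hand side, is a double bond on the right-hand side. On both sides the changed group stands on C1, an atom whose bonds change and which is next to C3 and C6. In the acetyl member the carbonyl carbon of the group is bonded to C1; in the (methoxycarbonyl)methyl member a methylene carbon lies between C1 and the ester carbonyl carbon.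

Structures are not part of the comparison: reactants and products are those optimised at B3LYP-D3(BJ)/def2-SVP for both levels; what is compared throughout is the electronic reaction energy in the gas phase; one definition serves both members: right-hand side less left-hand side, taken between the reactant and the product, each at its lowest located minimum; lower means more negative or less positive, and a lower member is named only where the two differ by more than 1.0 kcal/mol. The reaction energies at B3LYP/def2-SVP are -14.0 kcal/mol (the acetyl member) and -11.2 kcal/mol (the (methoxycarbonyl)methyl member); the acetyl member's reaction energy is the lower of the two, by 2.8 kcal/mol. For the reaction energy at B3LYP-D3(BJ)/def2-SVP the calculation returns -11.6 kcal/mol for the acetyl member and -11.7 kcal/mol for the (methoxycarbonyl)methyl member: a difference of 0.1 kcal/mol, too close to call. On paper, the (methoxycarbonyl)methyl member's reaction forwards and the acetyl member's backwards add up to an exchange, whose energy is the (methoxycarbonyl)methyl member's reaction energy less the acetyl member's. Putting B3LYP-D3(BJ)/def2-SVP in place of B3LYP/def2-SVP shifts the acetyl member's reaction energy by +2.4 kcal/mol and the (methoxycarbonyl)methyl member's by -0.5 kcal/mol: the difference goes from +2.8 kcal/mol to -0.1 kcal/mol, a change of 2.9 kcal/mol. From 148 reactions of this class 206 pairs were formed and counted: this change of level shifts a reaction energy by 1.0 kcal/mol and the difference within a pair by 0.7 kcal/mol, median sizes; in eight pairs out of ten the difference changes by at most 1.4 kcal/mol; of 144 pairs with a lower member at B3LYP/def2-SVP, that member is still the lower at B3LYP-D3(BJ)/def2-SVP in 125, the other one in none, and the call is too close in 19; that count includes this pair. If the pair is a new one of this class, no correction is applied: the difference at B3LYP/def2-SVP is taken over at B3LYP-D3(BJ)/def2-SVP, and eight times out of ten that misses by 1.4 kcal/mol or less; the ranking is kept in 125 of 144 ranked pairs; single reaction energies are shifted more, but less than twice as much: 1.0 kcal/mol against 0.7 kcal/mol in the median; agreement between the two settings is counted; the accuracy of either level is a separate matter. Carried over unchanged, this pair's difference would be off by 2.9 kcal/mol, outside the 1.4 kcal/mol allowed; the ranking that can be given at B3LYP/def2-SVP, with the acetyl member lower, is too close to call at B3LYP-D3(BJ)/def2-SVP.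

How often such an estimate holds was counted on some computed cases of the class; for further cases it may hold less often.

With the geometries unchanged, a better level, ωB97M-V/def2-TZVP, gives reaction energies of -3.3 kcal/mol for the acetyl member and -4.0 kcal/mol for the (methoxycarbonyl)methyl member.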